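`[BH3-:3][NH3+:1].COC(=O)C[N:5]=[C:6](C)C>>[BH2:3][NH2:1].COC(=O)C[NH:5][CH:6](C)C`

`[BH3-:3][NH3+:1].C[C:6](C)=[N:5]c1cccnc1>>[BH2:3][NH2:1].C[CH:6](C)[NH:5]c1cccnc1`

Each of the two reactions drawn here, read from left to right, is a transfer of two hydrogens from an amine borane to an imine.

Single change between the two: the group on N5. The (methoxycarbonyl)methyl member has a methylene carbon on N5, and that carbon carries the methyl ester. The 3-pyridyl member has a carbon of a six-membered pyridine ring on N5, with the ring nitrogen one ring carbon away from that attachment point. In both members the group sits directly on a reacting atom, N5, and its own atoms stay untouched in the drawing.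

The rest is shared. The amine borane is one molecule in both members: B3 bonded to N1, three hydrogens on each, a positive charge drawn on N1 and a negative one on B3. Of those hydrogens, H1 on N1 and H3 on B3 are the two transferred. The imine has its double bond C6-N5, and C6 bears two methyl groups. Bonds as drawn: H1-N1 and B3-H3 break, H1-N5 and H3-C6 form, and C6-N5 drops to a single bond.

Products: both members give the same small molecule, B3 and N1 still bonded, with two hydrogens on each. The other product is a secondary amine in which N5 holds the former H1, the changed group and an isopropyl group, that is, C6 with the former H3 and its two methyls.

A barrier means, for both members, the height above the separated molecules; a gap is called only where it is larger than 1.0 kcal/mol; both levels use one set of geometries, optimised at B3LYP-D3(BJ)/def2-SVP; every barrier below is an electronic energy in the gas phase.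

The (methoxycarbonyl)methyl member's barrier stands at 9.0 kcal/mol and the 3-pyridyl member's at 11.0 kcal/mol at M06-2X/def2-TZVP; between the two lies a gap of 2.0 kcal/mol, the (methoxycarbonyl)methyl member being the lower.

At ωB97M-V/def2-TZVP the calculation gives 10.8 kcal/mol for the (methoxycarbonyl)methyl member and 12.5 kcal/mol for the 3-pyridyl member; between the two lies a gap of 1.7 kcal/mol, the (methoxycarbonyl)methyl member being the lower.

The change from M06-2X/def2-TZVP to ωB97M-V/def2-TZVP moves the (methoxycarbonyl)methyl member's barrier by +1.8 kcal/mol and the 3-pyridyl member's by +1.5 kcal/mol; with its sign, as the 3-pyridyl member's barrier less the (methoxycarbonyl)methyl member's, the gap reads +2.0 kcal/mol and then +1.7 kcal/mol: a move of 0.3 kcal/mol.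

With 148 pairs of 122 reactions of this class counted, the median size of a barrier's move is 1.8 kcal/mol, that of a gap's move 0.3 kcal/mol; 0.6 kcal/mol or less is the move of eight gaps in ten; where the gap is called at M06-2X/def2-TZVP, in 90 pairs, the order holds at ωB97M-V/def2-TZVP in 80, turns in none and is too close to call in 10; this pair is among those counted.

Should a further pair of this class come up, take the gap at M06-2X/def2-TZVP as the estimate of the gap at ωB97M-V/def2-TZVP, usually to within 0.6 kcal/mol; a single barrier is another matter: its median move, 1.8 kcal/mol, is at least twice the gap's, 0.3 kcal/mol; what is counted is what the change of level does to a pair's gap, not the error of either level.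

The gap of this pair moves by 0.3 kcal/mol, which lies within the 0.6 kcal/mol that covers eight cases of ten; the (methoxycarbonyl)methyl member has the lower barrier at M06-2X/def2-TZVP and at ωB97M-V/def2-TZVP alike: the order holds.

How often such an estimate holds was counted on some computed cases of the class; for further cases it may hold less often.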